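The forecaster could see the drawn structures, the list of bonds that change, the method and the medium; it could see no energy, no distance and no bond order from the calculation. The reactant is `C[CH:6]1[CH2:9][C:3](=C=O)[NH:1][CH2:5]1`, a ring of five atoms made of N1, C3, C9, C6 and C5. C3 carries an exocyclic ketene group, C6 carries a methyl group, and N1 links C3 to C5. The products are `C[CH:6]=[CH2:9]` and `[O-]C#[C:3][NH+:1]=[CH2:5]`. Read off the drawings, C6-C5 breaks and C9-C3 breaks, so the ring splits into a two-carbon fragment and a three-atom fragment. In the two-carbon fragment C6-C9 rises to a double bond, and in the three-atom fragment C5-N1 rises to a double bond, while the bond from C3 to the ketene's carbonyl carbon rises to a triple bond and the carbon-oxygen bond drops to a single bond. The second product is drawn with a positive formal charge on nitrogen and a negative one on oxygen.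

From these drawings the forecaster reasoned that the step is the reverse of a dipolar cycloaddition. It reasoned that two sigma bonds are given up for a single new pi bond in the alkene and for an extended cumulated system in the other fragment. The charge-separated product was thought to be costly in a medium that offers it no stabilisation, so the products should lie high above the reactant. The forecaster concluded that a cycloreversion with such an energy balance should have its transition state on the product side, with both breaking bonds already long. On the two distances, the forecaster expected a fairly even stretching. It thought that C9-C3 would be the somewhat longer of the two, since its cleavage develops the linear end of the charged fragment and since C3 is already trigonal. For the barrier, the forecaster argued that the forward cycloaddition should be easy and should release much energy, so the reverse climb would have to be large.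

The geometry comes before the energies. In the reactant minimum the calculation gives a C6-C5 distance of 1.54 Å at the reactant end of the path and a C9-C3 distance of 1.53 Å, two ordinary single bonds of the ring. At the saddle point the calculation gives a C6-C5 distance of 2.21 Å at the transition state. On this distance, the forecast of 2.20 Å for C6-C5 came out 0.01 Å too short, which counts as a hit. The other breaking bond joins the methylene carbon to the ketene-bearing carbon, and for it the calculation gives a C9-C3 distance of 2.62 Å. On this second distance, the forecast of 2.28 Å for C9-C3 came out 0.34 Å too short.

Distances alone do not say how much bonding is left, and for that the bond orders are needed; here bond orders are Wiberg bond orders in the IAO basis and charges are IAO charges, at B3LYP-D3(BJ)/def2-SVP. The calculation finds C6-C5 with a bond order of 0.35 at the transition state and C9-C3 with a bond order of 0.16. Expressed as progress, C6-C5 stands at 65% of its change in bond order, and C9-C3 stands at 84% of its change in bond order. Two of the bonds that are strengthened appear as C6-C9 with a bond order of 1.59 and C5-N1 with a bond order of 1.35. As for the course of the path, the path runs in one stage, and along the path C9-C3 changes before C6-C5. The calculation assigns a synchronicity of 0.88 at the transition state. Averaged over the ring cleavage, the two breaking bonds have made 75% of their change in bond order on average at the transition state. On the position of the saddle point along the path, the blind forecast that the transition state would be late holds: the saddle point is late.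

The charge at the ketene-bearing carbon can be followed as well: the calculation gives C3 with a charge of -0.13 e at the reactant end of the path and C3 with a charge of -0.30 e at the transition state.

What remains is the energy, and a convention is needed for it: barriers are counted from the minimum at the reactant end of the path; unless something else is named they are given in electronic energy, in the gas phase, at ωB97M-V/def2-TZVP//B3LYP-D3(BJ)/def2-SVP. For the balance between the two ends, the calculation gives a reaction energy of 63.7 kcal/mol in electronic energy between the minima at the two ends of the path at ωB97M-V/def2-TZVP//B3LYP-D3(BJ)/def2-SVP in the gas phase. For the climb to the saddle point it gives a barrier of 71.4 kcal/mol in electronic energy above the minimum at the reactant end of the path at ωB97M-V/def2-TZVP//B3LYP-D3(BJ)/def2-SVP in the gas phase. On the height of this climb, the blind forecast of 56.0 kcal/mol for the barrier in electronic energy above the minimum at the reactant end of the path at ωB97M-V/def2-TZVP//B3LYP-D3(BJ)/def2-SVP in the gas phase came out 15.4 kcal/mol too low.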